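Across `[CH2:7]=[S+:3][O-:2].C/[CH:1]=[CH:9]\c1ccncc1>>C[C@@H:1]1[O:2][S:3][CH2:7][C@@H:9]1c1ccncc1`, the new bonds to be made are C7-C9 and O2-C1, while C7-S3 drops to a single bond and C9-C1 drops to a single bond. The step drawn here, read from left to right, is a 1,3-dipolar cycloaddition of a sulfine (a thiocarbonyl oxide) to an alkene.

The sulfine `[CH2:7]=[S+:3][O-:2]` is a chain of three heavy atoms: the methylene carbon C7 is double-bonded to S3, and S3 is single-bonded to O2. S3 carries the formal positive charge and O2 the formal negative charge. Beyond S3, C7 bears two hydrogens. The alkene `C/[CH:1]=[CH:9]\c1ccncc1` has its double bond between C1 and C9. C1 bears a methyl group and a hydrogen. C9 bears a hydrogen and a pyridine ring, attached through the ring carbon opposite the ring nitrogen. As drawn, the methyl group and the pyridine ring stand cis across the double bond. The two ends of the sulfine chain are the atoms that take up the alkene carbons: C7 bonds to C9, the carbon with the pyridine ring, and O2 bonds to C1, the carbon with the methyl group. S3, the central atom of the chain, gains no new partner. The transition state is endo, and its reacting atoms form a ring of five atoms.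

The product `C[C@@H:1]1[O:2][S:3][CH2:7][C@@H:9]1c1ccncc1` holds a saturated ring of five atoms, closed by the two new bonds, and carries no formal charge. C1 now bears O2, the methyl group and a hydrogen; C9 bears C7, the pyridine ring and a hydrogen; and S3 is a neutral sulfur between O2 and C7.

On geometries from B3LYP-D3(BJ)/def2-SVP throughout: electronic energies in the gas phase, with barriers from the separated molecules. At M06-2X/def2-TZVP this step's barrier is 18.8 kcal/mol, at ωB97M-V/def2-TZVP 19.1 kcal/mol: a move by +0.3 kcal/mol. In its class, 423 steps computed alike, the same change comes to +0.3 kcal/mol in the median and to between -0.3 kcal/mol and +0.8 kcal/mol in eight of ten: this step lies inside that span. The class's median move, +0.3 kcal/mol, is small: what counts on a next step of this class computed alike is the allowance: the barrier at M06-2X/def2-TZVP with the median added came within 0.6 kcal/mol of the barrier at ωB97M-V/def2-TZVP in eight of ten or more of these steps. Held against this step: the sum, 19.1 kcal/mol, lies 0.0 kcal/mol from the barrier at ωB97M-V/def2-TZVP, 19.1 kcal/mol: inside the allowance.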